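Start with the drawing, the way you read any scheme before planning a reaction: `O=[C:5]1[CH:2]=[CH:7][C@@H:6]1C1OCCO1>>O=[C:5]=[CH:2]/[CH:7]=[CH:6]/C1OCCO1`. The bond that goes is C5-C6. C5 is the ketone carbon and carries the oxygen. C6 is the one saturated carbon of the small ring, and it carries a hydrogen and the dioxolane group, attached through the carbon between that group's two oxygens. C5 is also joined to C2, C6 is also joined to C7, and C2 and C7 are the two alkene carbons, each with one hydrogen. The small ring has four atoms. The dioxolane ring has five, and it comes through the step untouched. In the product, C5-C2 rises to a double bond, C7-C6 rises to a double bond, and C2-C7 drops to a single bond.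

As drawn, from left to right, this step is an electrocyclic ring opening of a cyclobutenone to a vinylketene.

A few things are open before anyone commits material. How high is the barrier to the opening? How far does that number move when the energy method changes on the same structures, and when a solvent surrounds them? And where does the open chain end up against the ring?

The setting, unless another is named: electronic energy, ωB97M-V/def2-TZVP//B3LYP-D3(BJ)/def2-SVP, the gas phase, with a barrier measured from the reactant at its lowest located minimum. In the calculation, the ring opening faces a barrier of 27.5 kcal/mol above the reactant at its lowest located minimum, in electronic energy at ωB97M-V/def2-TZVP//B3LYP-D3(BJ)/def2-SVP in the gas phase.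

Next comes the choice of method. With the saddle point and the minima on both sides kept as optimised at B3LYP-D3(BJ)/def2-SVP, the barrier in electronic energy above the reactant at its lowest located minimum in the gas phase comes to 25.3 kcal/mol at B3LYP-D3(BJ)/def2-SVP, 25.7 kcal/mol at B3LYP/6-31G(d), 25.2 kcal/mol at B3LYP-D3(BJ)/6-31G(d), 26.6 kcal/mol at M06-2X/def2-TZVP and 27.5 kcal/mol at ωB97M-V/def2-TZVP.

Each of these can then be held against the method that built the geometries. From B3LYP-D3(BJ)/def2-SVP to B3LYP/6-31G(d)//B3LYP-D3(BJ)/def2-SVP the barrier, counted from the reactant at its lowest located minimum, moves by 0.4 kcal/mol: the two values count as about the same; both barriers are in electronic energy in the gas phase. Next in line, from B3LYP-D3(BJ)/def2-SVP to B3LYP-D3(BJ)/6-31G(d)//B3LYP-D3(BJ)/def2-SVP the barrier, counted from the reactant at its lowest located minimum, moves by 0.1 kcal/mol: the two values count as about the same; both barriers are in electronic energy in the gas phase. The third comparison runs the same way: from B3LYP-D3(BJ)/def2-SVP to M06-2X/def2-TZVP//B3LYP-D3(BJ)/def2-SVP the barrier, counted from the reactant at its lowest located minimum, rises by 1.3 kcal/mol; both barriers are in electronic energy in the gas phase.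

So far every figure is for the isolated molecule. What happens to the barrier once a solvent surrounds it? Going from the gas phase to the SMD (solvation model based on density) continuum model of acetonitrile at B3LYP-D3(BJ)/def2-SVP, in electronic energy, raises the barrier, counted from the reactant at its lowest located minimum, by 1.5 kcal/mol. The other solvent gets two treatments. Going from the gas phase to the SMD (solvation model based on density) continuum model of toluene at B3LYP-D3(BJ)/def2-SVP, in electronic energy, raises the barrier, counted from the reactant at its lowest located minimum, by 1.1 kcal/mol. With the second treatment, going from the gas phase to a conductor-like polarizable continuum model of toluene at B3LYP-D3(BJ)/def2-SVP, in electronic energy, moves the barrier, counted from the reactant at its lowest located minimum, by 0.5 kcal/mol: the two values count as about the same.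

That leaves the open chain with its ketene end. The ring opening shows a -3.4 kcal/mol reaction energy between the minima at the two ends of the path, in electronic energy at B3LYP-D3(BJ)/def2-SVP in the gas phase. The same step shows a -1.4 kcal/mol reaction energy between the minima at the two ends of the path, in electronic energy at ωB97M-V/def2-TZVP//B3LYP-D3(BJ)/def2-SVP in the gas phase.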